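On seeing `C/C=[C:1](\O)[NH:4][C-:7]=[NH2+:9]` the forecaster thought of a shift of the alkenyl carbon from nitrogen to the neighbouring carbon. As drawn, C7 carries a formal negative charge, N9 a formal positive one, and N4 holds C1, the carbon that bears the hydroxyl group. In the product `[H]/[N:4]=[C:7]([NH2:9])\[C:1](O)=C\C` both formal charges are gone. The bond C1-C7 forms and the bond C1-N4 breaks, and C1, N4 and C7 make a three-membered ring at the saddle point, with N9 outside it.

The forecaster reasoned that quenching the separated charges should make the step strongly exothermic. It reasoned that the lone pair on C7 would attack C1, and that the pi system at C1 could take up that electron density during the shift. In the forecaster's view the hydroxyl lone pair could steady any positive character on C1 at the bridging point. The forecaster concluded that a strongly exothermic step with a delocalised nucleophile should have an early transition state. The new bond was therefore expected to be still long there, and the breaking bond was expected to be only moderately stretched. The forecaster judged that the cost of the three-membered arrangement would be offset by the loss of the charges, so that the barrier should be moderate.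

What has to be known to begin with? The geometry at the saddle point, bond by bond. How close has C1 come to C7? The optimised structure has C1-C7 measuring 1.59 Å at the transition state, set against C1-C7 measuring 1.50 Å at the product end of the path. On this distance, the blind forecast of 2.02 Å for C1-C7 at the transition state is 0.43 Å longer than the calculated value. And how long is the bond to nitrogen? It starts as C1-N4 measuring 1.41 Å at the reactant end of the path, and the saddle point shows C1-N4 measuring 1.62 Å at the transition state. The forecast of 1.62 Å for C1-N4 is exactly the calculated value and counts as a hit.

Lengths alone do not tell how far a bond has changed, and a second yardstick is needed. For what comes next, bond orders are Wiberg bond orders in the IAO basis and charges are IAO charges, at B3LYP-D3(BJ)/def2-SVP. By that yardstick, C1-C7 has made 70% of its change in bond order at the transition state, and C1-N4 has made 36% of its change in bond order. What of the two as a pair? In the calculation, the two forming and breaking bonds have made 53% of their change in bond order on average. Where on the path does that place the saddle point? The blind forecast that the transition state would be early does not hold: the saddle point is central.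

The remaining question is how high the saddle point lies, and that needs a convention for the energies. Here barriers are counted from the minimum at the reactant end of the path; unless something else is named they are given in electronic energy, in the gas phase, at M06-2X/def2-TZVP//B3LYP-D3(BJ)/def2-SVP. Where does the path end? The computed step comes with a -29.2 kcal/mol reaction energy in electronic energy between the minima at the two ends of the path at M06-2X/def2-TZVP//B3LYP-D3(BJ)/def2-SVP in the gas phase. Does the height hang on the functional used? One check finds a 51.3 kcal/mol barrier in electronic energy above the minimum at the reactant end of the path at B3LYP-D3(BJ)/def2-SVP in the gas phase. Another yields a 53.6 kcal/mol barrier in electronic energy above the minimum at the reactant end of the path at ωB97M-V/def2-TZVP//B3LYP-D3(BJ)/def2-SVP in the gas phase. The reference value is a 52.0 kcal/mol barrier in electronic energy above the minimum at the reactant end of the path at M06-2X/def2-TZVP//B3LYP-D3(BJ)/def2-SVP in the gas phase. As to the height, the blind forecast of 17.0 kcal/mol for the barrier in electronic energy above the minimum at the reactant end of the path at M06-2X/def2-TZVP//B3LYP-D3(BJ)/def2-SVP in the gas phase lies 35.0 kcal/mol under the calculated value.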